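`C/[N+:4]([CH2-:1])=[CH:3]\c1ccc(F)cc1.C[CH:8]=[CH2:9]>>C[N:4]1[CH2:1][C@H:8](C)[CH2:9][C@H:3]1c1ccc(F)cc1`

`CC(=O)/[CH:3]=[N+:4](\C)[CH2-:1].C[CH:8]=[CH2:9]>>CC(=O)[C@H:3]1[N:4](C)[CH2:1][C@H:8](C)[CH2:9]1`

The pair shown is made of two reactions of a single class: from left to right as drawn, a 1,3-dipolar cycloaddition of an azomethine ylide to an alkene each time.

The alkene on the left is one and the same in the 4-fluorophenyl member and in the acetyl member: a three-carbon chain with a double bond between C9 and C8 and a methyl group on C8. Beside it, on the left of each reaction, stands an open chain of three atoms, C1, N4 and C3. C1 is a methylene end with a formal minus charge, N4 carries a methyl group and a formal plus charge, and C3 is double-bonded to N4. The right-hand side of each reaction is one neutral molecule, with a five-membered ring of N4, C1, C8, C9 and C3. Two bonds form, C3-C9 and C1-C8. C9-C8 drops to a single bond, and C3-N4, double on the left, is single on the right. The one changed group sits on C3 on both sides of each reaction, directly on an atom whose bonds change. In the 4-fluorophenyl member it is a benzene ring joined to C3, with fluorine on the ring position opposite that bond. In the acetyl member it is an acetyl group, joined to C3 through its carbonyl carbon.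

For both members the reaction energy is taken between the separate, relaxed molecules of the two sides, right-hand side less left-hand side; lower means more negative or less positive, and a lower member is named only where the two differ by more than 1.0 kcal/mol; in the solvent model no structure is relaxed again: reactants and products stand as optimised in the gas phase; the four reaction energies are electronic energies, computed at B3LYP-D3(BJ)/def2-SVP.

The reaction energies in the gas phase are -67.3 kcal/mol (the 4-fluorophenyl member) and -53.5 kcal/mol (the acetyl member); the two differ by 13.8 kcal/mol, with the 4-fluorophenyl member the lower.

Taken in a conductor-like polarizable continuum model of toluene, the reaction energy is -65.5 kcal/mol in the 4-fluorophenyl member's case and -51.7 kcal/mol in the acetyl member's, so that the 4-fluorophenyl member lies 13.8 kcal/mol lower.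

On paper, the acetyl member's reaction forwards and the 4-fluorophenyl member's backwards add up to an exchange, whose energy is the acetyl member's reaction energy less the 4-fluorophenyl member's.

Between the gas phase and the conductor-like model of toluene the shifts in reaction energy are +1.8 kcal/mol for the 4-fluorophenyl member, +1.8 kcal/mol for the acetyl member; the difference is +13.8 kcal/mol both times: unchanged to the tenth.

For 381 pairs from 354 reactions of the class, a reaction energy shifts by 2.3 kcal/mol in the median, a difference by 0.3 kcal/mol (sizes only); eight in ten differences change by 0.5 kcal/mol at most; a lower member can be named in the gas phase in 298 pairs: in the conductor-like model of toluene the same member is lower in 288, the other in none, and the call is too close in 10; that count includes this pair.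

Looking ahead to the next pair of this class, the difference in the gas phase is kept as the estimate in the conductor-like model of toluene, with 0.5 kcal/mol either way covering eight cases out of ten; of the 298 ranked pairs the ranking survives in 288; single reaction energies are shifted at least twice as much, 2.3 kcal/mol against 0.3 kcal/mol in the median; the 0.5 kcal/mol reflects how the differences scatter, not how accurate the continuum model is.

The rule holds exactly here: the difference is the same to the tenth at both settings; and the 4-fluorophenyl member keeps the lower reaction energy from the gas phase to the conductor-like model of toluene.

How often such an estimate holds was counted on some computed cases of the class; for further cases it may hold less often.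

On the same geometries the more reliable ωB97M-V/def2-TZVP gives gas-phase reaction energies of -75.7 kcal/mol for the 4-fluorophenyl member and -60.8 kcal/mol for the acetyl member.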